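Exam question: in `CC(C)C[C:8]#[C:5][CH2:6][N+:7](C)(C)[O-:1]>>CC(C)C[C:8](=[C:5]=[CH2:6])[O:1][N:7](C)C`, which bonds have to be made and broken, and what does each side hold at the reacting atoms?

As drawn, from left to right, this step is a [2,3] shift of propargylamine N-oxides to O-allenyl hydroxylamines.

The bond to be made is C8-O1, and the bond to be broken is C6-N7. The reactant, `CC(C)C[C:8]#[C:5][CH2:6][N+:7](C)(C)[O-:1]`, is a neutral molecule with two formal charges on neighbouring atoms: plus on the nitrogen N7 and minus on the oxygen O1. Its carbon chain holds a triple bond between C8 and C5. C8 bears an isobutyl group, and C5 bears the methylene carbon C6, which is the link from the triple bond to N7. The oxygen O1 and the alkyne carbon C8 are the two atoms that the new bond has to join, and they lie four bonds apart from each other through N7, C6 and C5. The product, `[CH2:6]=[C:5]=[C:8](CC(C)C)[O:1][N:7](C)C`, is a neutral molecule in which both formal charges are gone. O1 now links C8 to N7, and N7 is a neutral amine nitrogen. C8-C5 drops to a double bond and C5-C6 rises to a double bond, which gives an allene running from C8 through C5 to C6, with C6 as its methylene end. C8 now bears the isobutyl group and O1.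

The geometries, the harmonic frequencies and the energies all come from one level, B3LYP-D3(BJ)/def2-SVP in the gas phase; both reaction energies are differences between the reactant and the product, each at its lowest located minimum, product side less reactant side; throughout this class one molecule becomes another; 298.15 K, every species an ideal gas at 1 atm; the entropy term means minus the temperature times the entropy of the product side less that of the reactant side, so lost entropy shows as a plus. For this step the calculation gives a reaction energy of -19.2 kcal/mol in electronic energy and of -21.8 kcal/mol in free energy: its correction is -2.6 kcal/mol. The number of molecules stays the same, so translation and nearly all rotation carry over: the entropy term alone comes to -1.5 kcal/mol; the rest of the correction, -1.1 kcal/mol, is zero-point energy and thermal enthalpy. Over 17,607 computed steps of every class in which one molecule becomes another (up to 26 non-hydrogen atoms), the corrections have +0.1 kcal/mol as their median, and four in five of them lie from -1.6 kcal/mol to +3.1 kcal/mol; for any such step of a class not counted here the rule by the count of molecules lets the electronic reaction energy stand as the estimate; margin 3.0 kcal/mol. For the 36 steps counted in this class alone the correction has a median of -1.8 kcal/mol and spans -2.7 kcal/mol to -1.6 kcal/mol in four cases of five; this step's own correction lies inside that range. The class's own rule puts the reaction energy in free energy of a further step of the class at its electronic reaction energy less 1.8 kcal/mol, margin 0.9 kcal/mol, and at least four in five of the counted corrections lie that near the median; what the margin covers is the correction's spread, not the error of a reaction energy. Here the rule by the count of molecules leaves -19.2 kcal/mol as it stands, and the calculation gives -21.8 kcal/mol: a gap of 2.6 kcal/mol, inside that rule's margin of 3.0 kcal/mol. The class's rule, worked likewise: -19.2 kcal/mol less 1.8 kcal/mol gives -21.0 kcal/mol, and that lies 0.8 kcal/mol from the computed -21.8 kcal/mol, inside the class's margin of 0.9 kcal/mol; of the two the class's rule lands nearer. B3LYP-D3(BJ)/def2-SVP puts this step's electronic reaction energy too low: on the same geometries ωB97M-V/def2-TZVP gives -12.8 kcal/mol.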